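`n1[c:2]([N:1]([CH3:6])[C:3](=[O:5])[c:4]2cn3c(cnc3cn2)-c2ccc(C(F)(F)F)cc2)ccc(n1)C`

Begin with the rings. A methylpyridazine carries N1 at its C2, and a fused imidazopyrazine, itself bearing a trifluoromethylphenyl group, carries the carbonyl carbon C3 at C4. You are looking at molecule A, `n1[c:2]([N:1]([CH3:6])[C:3](=[O:5])[c:4]2cn3c(cnc3cn2)-c2ccc(C(F)(F)F)cc2)ccc(n1)C`. On the amide, N1 holds the methyl carbon C6 and the pyridazine, while C3 holds O5 and the fused rings. The origin of both energies and geometries is OrbMol v2, a neural network potential.

Now look at molecule B, `COc1ccc(cc1)C1C[C@@H:9]([C:8](=[O:10])[NH:13][c:12]2ccccn2)[O:11]N=1`. A methoxyphenyl ring sits on an isoxazoline, whose C9, bonded to the ring oxygen O11, carries the carbonyl carbon C8. N13 holds H13 and, through C12, a pyridine ring.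

Last comes molecule C, `o1c(C(OC)=O)[c:14](c2c(Cl)cccc21)[NH:18][C:15](=[O:17])CSc1ccccn1`. Its benzofuran carries a chlorine on the benzene ring and a methyl ester on the furan ring, beside C14, and C14 holds N18. N18 holds H18 and C15, and C15 holds O17 and a methylene linked through sulfur to a pyridine ring.

What do these drawings share? Each shows a rotation around the carbon-nitrogen bond of an N-aryl amide. Read the bonds off for yourself: C3-N1, C8-N13 and C15-N18. These molecules differ in more than the groups next to the axis.

How do the barriers rank? Follow each motion first. In the form it leaves C6 of molecule A stands on the side of O5, and in the form it reaches C2 does. C3-N1 of molecule A reads 1.43 Å in the transition structure, against 1.37 Å in the form it leaves and 1.37 Å in the form it reaches. A turn about C2-N1 of molecule A comes with the motion, and the group joined through C3-C4 of molecule A turns as well.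

Move on to the isoxazoline amide. The side of O10 of molecule B is held by C12 in the form it leaves and by H13 in the form it reaches. C8-N13 of molecule B moves from 1.35 Å through 1.46 Å in the transition state to 1.37 Å. The contact H13···O11 of molecule B is 2.1 Å in the form it leaves, 4.2 Å at the saddle and 3.8 Å in the form it reaches. C9-C8 of molecule B turns as well on the way, and the group joined through N13-C12 of molecule B turns as well.

Finally, take the benzofuran amide. The side of O17 of molecule C is held by C14 in the form it leaves and by H18 in the form it reaches. C15-N18 of molecule C is 1.39 Å in the form it leaves, 1.43 Å at the saddle point and 1.39 Å in the form it reaches. The group joined through C14-N18 of molecule C turns as well.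

Now for the energies. Values are gas-phase electronic energy, measured from the starting minimum. You meet a 10.1 kcal/mol barrier for molecule A, then a barrier of 15.3 kcal/mol for molecule C. After these comes a climb of 20.5 kcal/mol to the saddle point for molecule B. Each barrier comes from one starting conformer only.

What about the ends of each step? End minus start of molecule A comes to 0.3 kcal/mol, and the two count as level. The second minimum of molecule B sits 7.5 kcal/mol above the first, and the step of molecule C ends 2.6 kcal/mol above its start. The barriers rise in the order molecule A, molecule C, molecule B.

Keep the limits of this survey in view. One transition state was computed in each molecule, and more may exist. And what stands behind the energies? OrbMol v2 imitates ωB97M-V in def2-TZVPD.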